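Right, everyone. Begin with me at the reactant end of the path, with this reaction in front of you: `C[C-:3]([CH:7]=[CH2:1])[N+:6]#[C:8]c1cc(F)cc(F)c1>>C[C:3]1=[CH:7][CH2:1][C:8](c2cc(F)cc(F)c2)=[N:6]1`. Take the left-hand side atom by atom. C3 bears the formal negative charge, and it carries three things: a methyl group, the vinyl group made of C7 and C1, and N6. N6 bears the formal positive charge, and you see it joined to C8 by a triple bond. C8 in turn carries a phenyl ring with two fluorine atoms on it. So a chain runs from the methylene end C1 through C7, C3 and N6 to C8, and you can count five atoms from one end of it to the other.

Now put the right-hand side next to it. You find a five-membered ring there, with the methyl group and the difluorophenyl ring attached to it, and the structure carries no formal charges. Compare the two drawings and you can name the changes yourself. C8-C1 forms, and it is the one new bond. C3-C7 rises to a double bond, C7-C1 drops to a single bond, and N6-C8 drops from a triple to a double bond.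

What class of step do you have on the board? The step drawn here, read from left to right, is a 1,5-electrocyclisation of a C-vinyl nitrile ylide.

We need two conventions for the walk along the path. Unless something else is named, barriers are counted from the minimum at the reactant end of the path and given in electronic energy, in the gas phase, at B3LYP-D3(BJ)/def2-SVP. Bond orders are Wiberg bond orders in the IAO basis. Along the path the bonds change in one stage.

Where does the transition state lie? 32% of the stretch of the path in which the bonds change lies before the transition state. How far has the forming bond come at that place? Early or late is judged here by the bond order: the forming bond has come 24% of its way at the transition state (early under 40%, late over 60%), which makes it early; the place on the way, in per cent of the stretch, is a second measure.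

Now look at C8 and C1, the two atoms you want to see joined. The point at 32% of the stretch of the path in which the bonds change has an electronic energy at B3LYP-D3(BJ)/def2-SVP in the gas phase of 10.2 kcal/mol above the minimum at the reactant end of the path, with 2.45 Å for C8-C1 (bond order 0.31).

How high is the barrier of the step? The calculation gives a barrier of 10.2 kcal/mol in electronic energy above the minimum at the reactant end of the path at B3LYP-D3(BJ)/def2-SVP in the gas phase. Beside it stands a barrier of 8.4 kcal/mol in electronic energy above the minimum at the reactant end of the path at ωB97M-V/def2-TZVP//B3LYP-D3(BJ)/def2-SVP in the gas phase.

At which place is C8-C1 half changed? C8-C1 is half changed at 51% of the stretch of the path in which the bonds change.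

Stay with C8 and C1. The point at 73% of the stretch of the path in which the bonds change has an electronic energy at B3LYP-D3(BJ)/def2-SVP in the gas phase of 8.2 kcal/mol below the minimum at the reactant end of the path, with 1.96 Å for C8-C1 (bond order 0.79).

The point at 73% of that stretch is not the path's end: its energy stands 38.0 kcal/mol above the minimum at the product end of the path. For the step as drawn, the calculation arrives at a reaction energy that comes to -46.2 kcal/mol in electronic energy between the minima at the two ends of the path at B3LYP-D3(BJ)/def2-SVP in the gas phase. On the same geometries the more reliable ωB97M-V/def2-TZVP gives this step a reaction energy of -53.9 kcal/mol.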